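The forecaster thought at once of a sulfur and a nitrogen sharing one allyl unit. The step as drawn is `C[S@:1]([CH2:3][CH:2]=[CH2:4])=[N:7]S(=O)(=O)c1ccc(F)cc1>>C[S:1][N:7](S(=O)(=O)c1ccc(F)cc1)[CH2:4][CH:2]=[CH2:3]`. As drawn, from left to right, this step is a [2,3] rearrangement of an allyl sulfilimine to an N-allyl sulfenamide.

On the left, S1 carries a methyl group, the allyl chain through C3, and a double bond to N7. N7 in turn carries a sulfonyl group, and that group holds a benzene ring with a fluorine on it. The allyl chain runs from C3 through C2 to C4, with its double bond at the far end, between C2 and C4. On the right, S1 carries the methyl group and N7 with single bonds, and N7 carries S1, the sulfonyl group and C4. C2 stays in the middle of the allyl chain on both sides, bonded to C3 and to C4. The benzene ring and the sulfonyl group look the same on both sides of the arrow. Two bonds are at stake: C3-S1 breaks and C4-N7 forms. Along the chain, C4-C2 drops to a single bond and C2-C3 rises to a double bond.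

The forecaster reasoned that the sulfonyl group on N7 should pull electron density away and temper the nitrogen's appetite for carbon. It reasoned that C4-N7 would therefore be little advanced while C3-S1 should already be well stretched. The forecaster pictured the carbon-sulfur bond as long and soft from the start, and it expected the forming bond to remain long at the top of the barrier. The forecaster thought the swap of a polarized sulfur-nitrogen bond for a normal single bond should release energy, and it reasoned that the transition state should not be late. The forecaster argued that the delay at nitrogen should keep it from being clearly early. In the forecaster's view the transition state would be central. The forecaster judged that a loosely held sulfur-carbon bond should let the step run near room temperature.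

Now the calculation. The transition state on this path has a single imaginary frequency of 230i cm-1, and the path has a single stage. The bond that has to break starts with C3-S1 measuring 1.88 Å at the reactant end of the path. The optimised structure at the top then has C3-S1 measuring 2.41 Å at the transition state. The forecast of 2.35 Å for C3-S1 is 0.06 Å shorter than the calculated value and counts as a hit. On the nitrogen side, the finished product has C4-N7 measuring 1.47 Å at the product end of the path. Back at the transition state, the same pair of atoms shows C4-N7 measuring 2.40 Å at the transition state. The forecast of 2.15 Å for C4-N7 is 0.25 Å shorter than the calculated value.

Next comes the height of the climb. Energies are given in electronic energy at ωB97M-V/def2-TZVP//B3LYP-D3(BJ)/def2-SVP in the gas phase and a barrier is counted from the reactant at its lowest located minimum, unless something else is named. From end to end, the step comes with a reaction energy that comes to -16.9 kcal/mol between the reactant and the product, each at its lowest located minimum, in electronic energy at ωB97M-V/def2-TZVP//B3LYP-D3(BJ)/def2-SVP in the gas phase. To get there, the molecule has to pass a barrier that comes to 25.1 kcal/mol above the reactant at its lowest located minimum, in electronic energy at ωB97M-V/def2-TZVP//B3LYP-D3(BJ)/def2-SVP in the gas phase. The blind forecast of 22.0 kcal/mol for the barrier in electronic energy above the reactant at its lowest located minimum at ωB97M-V/def2-TZVP//B3LYP-D3(BJ)/def2-SVP in the gas phase lies 3.1 kcal/mol under the calculated value.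

That leaves the state of the bonds. For this question, by bond order is meant the Wiberg bond order in the IAO basis, by charge the IAO charge, at B3LYP-D3(BJ)/def2-SVP. The calculation shows C3-S1 with a bond order of 0.41 at the transition state and C4-N7 with a bond order of 0.24. Along the allyl chain it shows C2-C3 with a bond order of 1.40 and C4-C2 with a bond order of 1.58. Counted from end to end of the path, C3-S1 has made 50% of its change in bond order, and C4-N7 has made 25% of its change in bond order. The two forming and breaking bonds have made 37% of their change in bond order on average. The motion across the barrier divides up as well: C4-N7 makes up 60% of the stretching of the two forming and breaking bonds in the imaginary mode, and C3-S1 makes up 40% of the stretching of the two forming and breaking bonds in the imaginary mode. As for the sequence, along the path C3-S1 changes before C4-N7, and at the transition state, C3-S1 is further along than C4-N7. Now the look of the structure as a whole: the blind forecast that the transition state would be central does not hold: this is an early transition state.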